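`CC[N:1]=[N+:2]=[N-:9].c1coc([C:6]#[CH:5])n1>>CC[n:1]1[n:2][n:9][c:6](-c2ncco2)[cH:5]1`

`C=C[N:1]=[N+:2]=[N-:9].c1coc([C:6]#[CH:5])n1>>C=C[n:1]1[n:2][n:9][c:6](-c2ncco2)[cH:5]1`

The two reactions shown share their class: either one, taken from left to right as drawn, is a 1,3-dipolar cycloaddition of an azide to an alkyne.

The single change between the two structures is the group on N1: an ethyl group in the ethyl member, a vinyl group in the vinyl member. On the left-hand side of each reaction stand two molecules. One is an organic azide with the nitrogen chain N1, N2, N9, which bears the changed group at N1, a formal positive charge on N2 and a formal negative charge on N9. The other is an alkyne whose terminal carbon C5 carries hydrogen and whose inner carbon C6 carries an oxazole ring, attached through the ring carbon between oxygen and nitrogen. On the right-hand side of each reaction stands one molecule, with a five-membered ring of N1, N2, N9, C6 and C5 and no formal charges. N1-C5 forms and N9-C6 forms, and these two new bonds close the ring. No pair of atoms loses its connection, but the double bonds drawn for N1-N2 and N2-N9 and the triple bond drawn for C5-C6 are gone, and all three links are ring bonds on the right-hand side. On both sides the changed group sits directly on N1, an atom whose bonds change.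

Lower means further towards the negative; at 1.0 kcal/mol or less apart, two reaction energies are too close to call; neither the level nor the medium changes: each number is a reaction energy at B3LYP-D3(BJ)/def2-SVP in the gas phase; reactants and products keep the structures optimised at B3LYP-D3(BJ)/def2-SVP, where their harmonic frequencies are computed as well; a reaction energy is, for both members, the difference between the separate, relaxed molecules of the two sides, left-hand side subtracted from right-hand side; each free energy is that of ideal gases at 1 atm and 298.15 K; a product that is one molecule has less free motion than the two reactants had, and only the free energy counts that loss of entropy. The ethyl member's reaction energy in electronic energy amounts to -78.4 kcal/mol, the vinyl member's to -74.9 kcal/mol; the two differ by 3.5 kcal/mol, with the ethyl member the lower. For the reaction energy in free energy the calculation returns -60.4 kcal/mol for the ethyl member and -57.1 kcal/mol for the vinyl member; the two differ by 3.3 kcal/mol, with the ethyl member the lower. The difference, the vinyl member's reaction energy less the ethyl member's, is what a formal exchange would cost or give: the vinyl member's reaction forwards together with the ethyl member's backwards. The step from electronic energy to free energy changes the reaction energy of the ethyl member by +18.0 kcal/mol and that of the vinyl member by +17.8 kcal/mol; the difference was +3.5 kcal/mol and becomes +3.3 kcal/mol: a change of 0.2 kcal/mol. In this class, where 420 pairs of 327 reactions are counted, the median shift of a reaction energy is 18.2 kcal/mol in size, the median change of a difference 0.4 kcal/mol; eight in ten differences change by 0.8 kcal/mol or less; ranking is possible in electronic energy for 264 pairs: in free energy the ranking comes out the same in 225, opposite in none, too close to call in 39; this pair is part of that count. For a pair of the class that was not counted, estimate the difference in free energy by the one in electronic energy; eight times out of ten the two lie within 0.8 kcal/mol; in 225 of the 264 ranked pairs the lower member stays the same; single reaction energies are shifted at least twice as much, 18.2 kcal/mol against 0.4 kcal/mol in the median; the accuracy of the harmonic treatment is not what these counts test. For this pair the rule is off by 0.2 kcal/mol, a miss within the 0.8 kcal/mol that covers eight pairs in ten; the ranking is the same both times: the ethyl member lies lower in electronic energy and in free energy.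

How often such an estimate holds was counted on some computed cases of the class; for further cases it may hold less often.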